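`FC(F)[C:1]#[N+:7][S-:8].C/[CH:2]=[N:4]/c1ccc(F)cc1`

A difluoromethyl group sits on C1 of the nitrile sulfide `FC(F)[C:1]#[N+:7][S-:8]`, and a methyl group and a hydrogen sit on C2 of the imine `C/[CH:2]=[N:4]/c1ccc(F)cc1`, whose N4 carries a fluorophenyl ring with its fluorine para to N4. The two partners combine to give `C[C@@H:2]1[C:1](C(F)F)=[N:7][S:8][N:4]1c1ccc(F)cc1`. As drawn, from left to right, this step is a 1,3-dipolar cycloaddition of a nitrile sulfide to an imine. This way round is one of two ways in which these two partners could add; calculation alone does not settle which way such partners take in an experiment.

In the nitrile sulfide, C1 is triple-bonded to N7, which bears a formal positive charge and is bonded to S8, which bears a formal negative charge; C1 and S8 are the two ends of this three-atom chain. In the imine, C2 and N4 are joined by a double bond. The product is a neutral ring of five atoms: C2, C1, N7, S8 and N4. Two bonds are new on the product side: C1-C2 forms between the carbon bearing the difluoromethyl group and the carbon bearing the methyl group, and S8-N4 forms between the sulfur and the imine nitrogen. No bond is gone outright; C2-N4 drops to a single bond, and C1-N7, triple on the left, is drawn double on the right. In the product, C2 is a stereocentre, drawn with one configuration, and its four substituents are the methyl group, a hydrogen, C1 and N4.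

By reaction energy is meant the difference between the separate, relaxed molecules of the two sides; the geometries come from B3LYP-D3(BJ)/def2-SVP and stay the same at both levels; electronic energies in the gas phase are used throughout. From B3LYP-D3(BJ)/def2-SVP to ωB97M-V/def2-TZVP this step's reaction energy goes from -35.2 kcal/mol to -43.8 kcal/mol; that is a shift of -8.6 kcal/mol. For this class (69 counted steps), the shift has a median of -5.4 kcal/mol, eight of ten from -6.8 kcal/mol to -4.4 kcal/mol; not among those counted, this step lies under that span. With a further step of this class in hand, the class's rule gives its reaction energy at ωB97M-V/def2-TZVP as the one at B3LYP-D3(BJ)/def2-SVP less 5.4 kcal/mol, with a margin of 1.4 kcal/mol, as far as that span reaches from the median; such a margin covers the move from one level to the other and says nothing of the error left at the second. Applied to this step, the rule turns -35.2 kcal/mol into -40.6 kcal/mol (less 5.4 kcal/mol), where ωB97M-V/def2-TZVP gives -43.8 kcal/mol; the difference, 3.2 kcal/mol, is outside the margin.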